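In `O=c1o[cH:6][cH:2][cH:8][cH:4]1.C[C:9](C)=[CH:5]Cl>>C[C:9]1(C)[C@@H:6]2OC(=O)[C@@H:4]([CH:8]=[CH:2]2)[C@H:5]1Cl`, the ring oxygen sits on C6 and the ring carbonyl carbon on C4, while the open-chain partner carries two methyl groups on C9 and a chlorine on C5. The step drawn here, read from left to right, is a Diels-Alder reaction of a 2-pyrone with an alkene. The pyrone is a six-membered ring of five carbons and one oxygen, with an exocyclic carbonyl oxygen. C4, C8, C2 and C6 each bear one hydrogen. Its ring has C4-C8 and C2-C6 drawn as double bonds, joined by the single bond C8-C2. The alkene has C5-C9 as its double bond, and C5 also bears one hydrogen. Two bonds form: C4-C5 and C6-C9. C4-C8, C2-C6 and C5-C9 each drop to a single bond, and C8-C2 rises to a double bond. The product holds a new six-membered carbon ring, bridged from C6 to C4 by the ester group. C4 now bears C5, and C6 now bears C9, so the chlorine-bearing carbon stands on the carbon next to the carbonyl and the dimethyl carbon on the carbon next to the ring oxygen. Both barriers are electronic energies in the gas phase, counted from the separated molecules, on geometries from B3LYP-D3(BJ)/def2-SVP. The barrier of this step: 19.9 kcal/mol at B3LYP-D3(BJ)/def2-SVP; 24.4 kcal/mol at ωB97M-V/def2-TZVP; the move, +4.5 kcal/mol. Over 180 steps of the class, computed alike, that change has a median of +4.7 kcal/mol; its middle eight tenths run from +3.9 kcal/mol to +6.2 kcal/mol: this step lies inside that span. Take the barrier at B3LYP-D3(BJ)/def2-SVP of a next step computed alike and add the median of its class; the barrier at ωB97M-V/def2-TZVP should lie within 1.5 kcal/mol of that: in the class itself that held for eight of ten or more of the steps. Taken as it is, this step's barrier at B3LYP-D3(BJ)/def2-SVP misses the one at ωB97M-V/def2-TZVP by 4.5 kcal/mol; the sum with the median, 24.6 kcal/mol, is 0.2 kcal/mol off, within the allowance. This step belongs to the 180 steps counted.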